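`CO[C@@H:9]1[C:5](=O)[CH:2]=[C:3]1C1CCCC1`

The ring has four carbons. C5 is the carbonyl carbon. C9, next to it, carries a methoxy group and one hydrogen. C3, on the other side of C9, carries a cyclopentyl group, and C2 carries one hydrogen and is double-bonded to C3. The step as drawn is `CO[C@@H:9]1[C:5](=O)[CH:2]=[C:3]1C1CCCC1>>CO/[CH:9]=[C:3](\C1CCCC1)[CH:2]=[C:5]=O`.

The step drawn here, read from left to right, is an electrocyclic ring opening of a cyclobutenone to a vinylketene.

Reading the two sides, C5-C9 breaks, C2-C3 drops to a single bond, C5-C2 rises to a double bond and C3-C9 rises to a double bond. The methoxy group now sits on an alkene carbon, and C5 is the ketene carbon that keeps the oxygen.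

From these structures the forecaster reasoned that the methoxy oxygen on C9 should help the ring open. It thought that the oxygen lone pair could feed the developing pi system. The forecaster expected this group to trim the barrier of the parent ring. The forecaster judged the cyclopentyl group on C3 a plain spectator. The forecaster argued that opening the ring should release energy, and that giving up the conjugated carbonyl for a cumulated ketene should cost about as much. The forecaster concluded that the ketene should lie slightly above the ring.

The question now is how high the climb goes. The level is ωB97M-V/def2-TZVP//B3LYP-D3(BJ)/def2-SVP in the gas phase and the energies are given in electronic energy, unless something else is named; a barrier is counted from the reactant at its lowest located minimum. The calculation has the opening pass over a 26.6 kcal/mol barrier in electronic energy above the reactant at its lowest located minimum at ωB97M-V/def2-TZVP//B3LYP-D3(BJ)/def2-SVP in the gas phase. The blind forecast of 26.0 kcal/mol for the barrier in electronic energy above the reactant at its lowest located minimum at ωB97M-V/def2-TZVP//B3LYP-D3(BJ)/def2-SVP in the gas phase was 0.6 kcal/mol too low, which counts as a hit.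

The same structures can also be priced by other methods. Keeping the structures of the saddle point and of the minima on both sides as B3LYP-D3(BJ)/def2-SVP gave them, the barrier in electronic energy above the reactant at its lowest located minimum in the gas phase is 23.7 kcal/mol at B3LYP-D3(BJ)/def2-SVP, 23.4 kcal/mol at B3LYP/6-31G(d), 26.0 kcal/mol at PBE0-D3(BJ)/def2-SVP, 24.2 kcal/mol at PBE0-D3(BJ)/def2-TZVP and 26.6 kcal/mol at ωB97M-V/def2-TZVP. In the first comparison, set against B3LYP-D3(BJ)/def2-SVP, B3LYP/6-31G(d)//B3LYP-D3(BJ)/def2-SVP moves the barrier, counted from the reactant at its lowest located minimum, by 0.2 kcal/mol, which counts as about the same, both in electronic energy in the gas phase. The second one reads differently for this ring: set against B3LYP-D3(BJ)/def2-SVP, PBE0-D3(BJ)/def2-SVP//B3LYP-D3(BJ)/def2-SVP raises the barrier, counted from the reactant at its lowest located minimum, by 2.3 kcal/mol, both in electronic energy in the gas phase. In the third, set against B3LYP-D3(BJ)/def2-SVP, PBE0-D3(BJ)/def2-TZVP//B3LYP-D3(BJ)/def2-SVP moves the barrier, counted from the reactant at its lowest located minimum, by 0.6 kcal/mol, which counts as about the same, both in electronic energy in the gas phase.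

That leaves where the step leads. The opening ends on a reaction energy in electronic energy between the minima at the two ends of the path at ωB97M-V/def2-TZVP//B3LYP-D3(BJ)/def2-SVP in the gas phase that comes to 0.7 kcal/mol. The step also shows a reaction energy in electronic energy between the minima at the two ends of the path at B3LYP-D3(BJ)/def2-SVP in the gas phase that comes to -2.3 kcal/mol. The two sides show a reaction energy in electronic energy between the separate, relaxed molecules of the two sides at ωB97M-V/def2-TZVP//B3LYP-D3(BJ)/def2-SVP in the gas phase that comes to 1.7 kcal/mol. The blind forecast of 2.0 kcal/mol for the reaction energy in electronic energy between the separate, relaxed molecules of the two sides at ωB97M-V/def2-TZVP//B3LYP-D3(BJ)/def2-SVP in the gas phase was 0.3 kcal/mol too high, which counts as a hit.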